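A: The bonds to make in `c1coc([C:6](COC/[CH:4]=[CH:5]/[CH:7]=[CH2:8])=[CH2:3])n1>>c1coc([C@@:6]23COC[C@@H:4]2[CH:5]=[CH:7][CH2:8][CH2:3]3)n1` are C8-C3 and C4-C6.

B: And what has to give way? Read me the chain.

A: No bond breaks outright in the drawing. On one side of the ether oxygen, C4 starts a run of atoms through C5 and C7 to C8, with double bonds at C5-C4 and C8-C7. On the other side, C6 carries a methylene end, C3, through the double bond C3-C6, and C6 also bears the five-membered ring with nitrogen and oxygen. In the step, C8-C7, C5-C4 and C3-C6 each drop to a single bond, and C7-C5 rises to a double bond.

B: What does the product look like as drawn?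

A: It has a six-membered all-carbon ring fused to a five-membered ring that holds the ether oxygen.

B: As drawn, from left to right, this step is an intramolecular Diels-Alder reaction.

A: The ring fusion at the saddle point is cis.

B: How high is the barrier, and from where is it counted? How far does the number move when the level of theory changes?

A: Unless something else is named, an energy here is an electronic energy at ωB97M-V/def2-TZVP on geometries from B3LYP-D3(BJ)/def2-SVP in the gas phase, and a barrier is counted from the reactant at its lowest located minimum. On that count the step has a barrier of 24.5 kcal/mol in electronic energy above the reactant at its lowest located minimum at ωB97M-V/def2-TZVP//B3LYP-D3(BJ)/def2-SVP in the gas phase.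

B: The reactant end of the path is a starting point of its own. What does a count from there give?

A: Counted that way, the saddle point carries a barrier of 20.8 kcal/mol in electronic energy above the minimum at the reactant end of the path at ωB97M-V/def2-TZVP//B3LYP-D3(BJ)/def2-SVP in the gas phase.

B: Now keep the geometries and change the level.

A: The barrier in electronic energy above the reactant at its lowest located minimum in the gas phase, always with the saddle point and the minima on both sides as optimised at B3LYP-D3(BJ)/def2-SVP, comes to 19.8 kcal/mol at B3LYP-D3(BJ)/def2-SVP, 22.0 kcal/mol at B3LYP-D3(BJ)/def2-TZVP, 24.7 kcal/mol at M06-2X/def2-TZVP, 17.7 kcal/mol at PBE0-D3(BJ)/def2-SVP and 24.5 kcal/mol at ωB97M-V/def2-TZVP.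

B: Take the level of the geometries as the reference and go through the others one at a time.

A: For the first of them, set against B3LYP-D3(BJ)/def2-SVP, B3LYP-D3(BJ)/def2-TZVP//B3LYP-D3(BJ)/def2-SVP raises the barrier, counted from the reactant at its lowest located minimum, by 2.1 kcal/mol, both in electronic energy in the gas phase. For the second, set against B3LYP-D3(BJ)/def2-SVP, M06-2X/def2-TZVP//B3LYP-D3(BJ)/def2-SVP raises the barrier, counted from the reactant at its lowest located minimum, by 4.9 kcal/mol, both in electronic energy in the gas phase. For the third, set against B3LYP-D3(BJ)/def2-SVP, PBE0-D3(BJ)/def2-SVP//B3LYP-D3(BJ)/def2-SVP lowers the barrier, counted from the reactant at its lowest located minimum, by 2.1 kcal/mol, both in electronic energy in the gas phase.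

B: Where does the step lead?

A: The step ends with a -36.7 kcal/mol reaction energy in electronic energy between the minima at the two ends of the path at B3LYP-D3(BJ)/def2-SVP in the gas phase. It also shows a -41.7 kcal/mol reaction energy in electronic energy between the minima at the two ends of the path at ωB97M-V/def2-TZVP//B3LYP-D3(BJ)/def2-SVP in the gas phase.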